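The bonds that have to be made in `C[c:6]1[n:9][n:11][cH:2][n:8][n:3]1.C[C:1](CO)=[CH2:5]>>C[C@@:6]12[N:9]=[N:11][C@@H:2]([N:8]=[N:3]1)[CH2:5][C@@:1]2(C)CO` are C6-C1 and C2-C5. As drawn, from left to right, this step is a Diels-Alder reaction of an azine with an alkene. On the left stands `C[c:6]1[n:9][n:11][cH:2][n:8][n:3]1`, a methyltetrazine: a six-membered ring of four nitrogen atoms and two carbon atoms. Around that ring run C6, N9, N11, C2, N8 and N3. Its partner `[CH2:5]=[C:1](C)CO` is an allylic alcohol with a double bond between C1 and C5. At C6 sits the methyl group of the ring, and C2 bears a hydrogen atom. C1 bears a methyl group and a hydroxymethyl group, and C5 is a methylene end. The right side is one molecule, `C[C@@:1]1(CO)[CH2:5][C@H:2]2[N:11]=[N:9][C@:6]1(C)[N:3]=[N:8]2`, a bicyclic compound with C6 and C2 as bridgeheads. Three two-atom bridges join them: N9 to N11, N3 to N8, and C1 to C5. Between the two sides no pair of bonded atoms comes apart. C1-C5 drops to a single bond. C6-N9, C6-N3, N8-C2 and N11-C2 each drop to a single bond as well. N9-N11 and N3-N8 each rise to a double bond. Reaction energies are differences between the separate, relaxed molecules of the two sides; the energies are electronic, in the gas phase; one set of geometries, optimised at B3LYP-D3(BJ)/def2-SVP, serves both levels. At B3LYP-D3(BJ)/def2-SVP this step's reaction energy is -23.1 kcal/mol; at ωB97M-V/def2-TZVP it is -25.3 kcal/mol: a shift of -2.2 kcal/mol. For this class (586 counted steps), the median shift is -3.8 kcal/mol, with eight of ten between -5.1 kcal/mol and -2.7 kcal/mol; this step, one of those counted, lies over that span. Given a further step of the class, the estimate of the reaction energy at ωB97M-V/def2-TZVP is the value at B3LYP-D3(BJ)/def2-SVP less 3.8 kcal/mol; 1.3 kcal/mol is the margin (how far that span reaches from its median); it is the shift's spread that the margin measures: how near either level comes to the true value is another matter. Worked on this step, -23.1 kcal/mol less 3.8 kcal/mol makes -26.9 kcal/mol, where ωB97M-V/def2-TZVP gives -25.3 kcal/mol; the difference, 1.6 kcal/mol, is outside the margin.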